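Start with what the forecaster could see, and what stayed hidden. On view were the drawn structures, the bonds that change, the method and the medium; hidden was every number of the calculation. You can put yourself in the same seat. The reactant is `CC(N)(O)CCC(=O)O`, and it falls apart into `[H]/N=C(/C)O` and `OC1(O)CC1`. With the reacting atoms labelled, the whole step is `C[C:7](O)([NH2:6])[CH2:8]C[C:3](O)=[O:1]>>[H]/[N:6]=[C:7](/C)O.O[C:3]1([OH:1])C[CH2:8]1`.

What has to happen? C7-C8 breaks and C8-C3 forms, so a ring of three carbons closes in the diol product. N6-H6 breaks and O1-H6 forms, so the hydrogen moves from the amino nitrogen to the carbonyl oxygen. C7-N6 rises to a double bond, and C3-O1 drops to a single bond.

How did the forecast go from there? The forecaster reasoned that cutting a carbon-carbon single bond with nothing conjugated next to it should be costly. It reasoned that the new carbon-carbon bond should repay little of that cost, since the carbonyl carbon would have to give up its double bond and the small ring would consume what bond formation releases. The forecaster thought the imine fragment would be a poor tautomer as well. It expected the hydrogen shift across the molecule to add to the cost, so the barrier was expected to lie above what pericyclic steps usually ask. The forecaster judged the step to be energetically unfavourable, so the saddle point should look like the products. On the lengths, the forecaster pictured the breaking carbon-carbon bond as already long, and it expected the forming one to be fairly short. It argued that the nitrogen lone pair would help to push C8 out.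

Now to the computed geometry, one bond after the other. Where does the new ring bond stand? The optimised saddle point has C8-C3 measuring 1.82 Å at the transition state. The forecast of 2.05 Å for C8-C3 is 0.23 Å longer than the calculated value. And the bond that is being cut? The reactant begins from C7-C8 measuring 1.54 Å at the reactant end of the path, and the saddle point shows C7-C8 measuring 2.51 Å at the transition state. For this second distance, the forecast of 2.25 Å for C7-C8 is 0.26 Å shorter than the calculated value.

How far have the bonds come? One convention for you to note: by bond order is meant the Wiberg bond order in the IAO basis, by charge the IAO charge, at B3LYP-D3(BJ)/def2-SVP. In these terms C7-C8 has made 78% of its change in bond order at the transition state, and C8-C3 has made 57% of its change in bond order. The hydrogen is next: N6-H6 has made 24% of its change in bond order, and O1-H6 has made 22% of its change in bond order. Over all four, on average the four forming and breaking bonds stand at 45% of their change in bond order. On the position of the saddle point along the path, the blind forecast that the transition state would be late does not hold: the transition state is central.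

What remains is the height. Before it, a second convention: what follows is electronic energy at ωB97M-V/def2-TZVP on geometries from B3LYP-D3(BJ)/def2-SVP in the gas phase wherever nothing else is named, with each barrier counted from the minimum at the reactant end of the path. The calculation finds an 80.3 kcal/mol barrier in electronic energy above the minimum at the reactant end of the path at ωB97M-V/def2-TZVP//B3LYP-D3(BJ)/def2-SVP in the gas phase. As for the height, the blind forecast of 68.0 kcal/mol for the barrier in electronic energy above the minimum at the reactant end of the path at ωB97M-V/def2-TZVP//B3LYP-D3(BJ)/def2-SVP in the gas phase lies 12.3 kcal/mol under the calculated value.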